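The 3-furyl member is `c1cc([C+]([CH:9]=[CH2:2])[CH:5]=[CH2:1])co1>>c1cc(C2=[CH:5][CH2:1][CH2:2][CH+:9]2)co1`, and the isobutyl member is `CC(C)C[C+]([CH:9]=[CH2:2])[CH:5]=[CH2:1]>>CC(C)CC1=[CH:5][CH2:1][CH2:2][CH+:9]1`. Taken from left to right as drawn, each of the two reactions is a 4 pi electrocyclic ring closure of a pentadienyl cation.

The 3-furyl member and the isobutyl member share one reacting chain of five carbons. On the left-hand side of each stands an open-chain cation, whose central carbon bears the formal positive charge and is bonded to C5 and C9. C5 carries a double bond to the methylene end C1, and C9 carries a double bond to the methylene end C2. The right-hand side of each is a cyclic cation with a five-membered carbon ring. The ring closes through one new bond, C1-C2, between the two methylene ends. C2-C9 drops to a single bond, and C5-C1 drops to a single bond. The right-hand side has a new double bond between C5 and the former central carbon, and the formal positive charge stands on C9. The one group changed is the substituent on the former central carbon: a 3-furyl ring, joined through a ring carbon, in the 3-furyl member, and an isobutyl group, joined through its methylene carbon, in the isobutyl member. On each side the group sits on that carbon, whose bond to C5 changes, and next to C5 and C9. C1 and C2 lie two bonds from that carbon.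

Right-hand side less left-hand side, taken between the reactant and the product, each at its lowest located minimum: that is either member's reaction energy; lower means more negative or less positive, and a lower member is named only where the two differ by more than 1.0 kcal/mol; reactants and products keep the structures optimised at B3LYP-D3(BJ)/def2-SVP, at whichever level their energy is computed; neither the kind of energy nor the medium changes: each number is an electronic reaction energy in the gas phase.

For the reaction energy at B3LYP-D3(BJ)/def2-SVP the calculation returns -7.4 kcal/mol for the 3-furyl member and -15.9 kcal/mol for the isobutyl member; the isobutyl member's reaction energy is the lower of the two, by 8.5 kcal/mol.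

At ωB97M-V/def2-TZVP the reaction energy of the 3-furyl member is -10.6 kcal/mol and that of the isobutyl member -20.2 kcal/mol; the difference comes to 9.6 kcal/mol, and the lower value belongs to the isobutyl member.

The difference, the isobutyl member's reaction energy less the 3-furyl member's, is itself a reaction energy: that of a formal exchange, the isobutyl member's reaction run forwards and the 3-furyl member's run backwards.

On going from B3LYP-D3(BJ)/def2-SVP to ωB97M-V/def2-TZVP the reaction energy of the 3-furyl member shifts by -3.2 kcal/mol, the one of the isobutyl member by -4.3 kcal/mol: the difference goes from -8.5 kcal/mol to -9.6 kcal/mol, a change of 1.1 kcal/mol.

The count for this class covers 48 pairs built from 35 reactions: a pair's difference changes by a median of 1.6 kcal/mol, against 3.3 kcal/mol for a reaction energy alone, both as sizes; in eight pairs out of ten the change is 3.0 kcal/mol or less; ranking is possible at B3LYP-D3(BJ)/def2-SVP for 46 pairs: at ωB97M-V/def2-TZVP the ranking comes out the same in 43, opposite in none, too close to call in 3; this pair is one of the pairs counted for the class.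

For a pair of the class that was not counted, take the difference as it stands at B3LYP-D3(BJ)/def2-SVP and use that value at ωB97M-V/def2-TZVP: eight pairs out of ten stay within 3.0 kcal/mol; the lower member stays the lower in 43 of 46 pairs that can be ranked; a difference changes by 1.6 kcal/mol in the median, a reaction energy on its own shifts by 3.3 kcal/mol: at least twice as much; whether either level is right in itself, these counts do not say.

Held against that rule, this pair's difference changes by 1.1 kcal/mol, within the rule's 3.0 kcal/mol; at B3LYP-D3(BJ)/def2-SVP as at ωB97M-V/def2-TZVP, the lower reaction energy belongs to the isobutyl member.

How often such an estimate holds was counted on some computed cases of the class; for further cases it may hold less often.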